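What sits on the reacting atoms in `COC/[CH:2]=[CH:1]/[CH:8]=[CH:5]/C.C[C:7]#[C:9]C#N>>COC[C@H:2]1[CH:1]=[CH:8][C@@H:5](C)[C:7](C)=[C:9]1C#N`? C2 bears a methoxymethyl group and C5 a methyl group, at the two ends of the chain C2, C1, C8, C5. The triple bond C7-C9 carries a methyl group on C7 and the cyano group on C9.

As drawn, from left to right, this step is a Diels-Alder reaction with an alkyne as the dienophile.

Which bonds have to change? C5-C7 forms and C2-C9 forms, so a ring of six atoms closes. C5-C8 and C1-C2 each drop to a single bond, C7-C9 drops to a double bond, and C8-C1 rises to a double bond.

How hard should that be, judged from the structures alone? The forecaster reasoned that the cyano group on C9 would ease the addition, and that the methyl group on C7 would slightly counteract it. It thought that a diene with substituents on both ends would pay for reaching its s-cis form, and that this cost would add to the barrier. It argued that a linear alkyne would have to bend on the way up, and that this should raise the barrier somewhat. The forecaster reasoned that the reaction energy would come from two pi bonds giving way to two new single bonds. It expected an alkyne to release more than an alkene would, and it expected the substituents to reduce that slightly.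

A number means little until its terms are fixed: unless something else is named, an energy here is an electronic energy at ωB97M-V/def2-TZVP on geometries from B3LYP-D3(BJ)/def2-SVP in the gas phase and a barrier is counted from the separated molecules.

How high, then, is the saddle point on those terms? The calculation finds a barrier of 24.2 kcal/mol in electronic energy above the separated molecules at ωB97M-V/def2-TZVP//B3LYP-D3(BJ)/def2-SVP in the gas phase. The blind forecast of 24.0 kcal/mol for the barrier in electronic energy above the separated molecules at ωB97M-V/def2-TZVP//B3LYP-D3(BJ)/def2-SVP in the gas phase came out 0.2 kcal/mol too low, which counts as a hit.

Is the separated pair the only sensible place to start counting? The two partners also form a complex, and from there the path shows a barrier of 24.5 kcal/mol in electronic energy above the complex of the two partners at ωB97M-V/def2-TZVP//B3LYP-D3(BJ)/def2-SVP in the gas phase. How far apart do the two starting points lie on the geometry's own footing? Counted from the complex of the two partners the barrier in electronic energy at B3LYP-D3(BJ)/def2-SVP in the gas phase is 1.3 kcal/mol higher than counted from the separated molecules. One caution: in a basis of this size each partner borrows the other's basis functions once the two are close, which lowers the complex and the transition state by a few kcal/mol against the separated molecules (basis-set superposition).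

What happens if the geometries stay put and only the energy method is exchanged? With the saddle point and the minima on both sides kept as optimised at B3LYP-D3(BJ)/def2-SVP, the barrier in electronic energy above the separated molecules in the gas phase comes to 18.0 kcal/mol at B3LYP-D3(BJ)/def2-SVP, 20.5 kcal/mol at B3LYP-D3(BJ)/def2-TZVP, 18.8 kcal/mol at PBE0-D3(BJ)/def2-TZVP, 23.2 kcal/mol at ωB97X-D/6-311+G(d,p) and 24.2 kcal/mol at ωB97M-V/def2-TZVP. What does each exchange amount to, step by step? From B3LYP-D3(BJ)/def2-SVP to B3LYP-D3(BJ)/def2-TZVP//B3LYP-D3(BJ)/def2-SVP the barrier, counted from the separated molecules, rises by 2.5 kcal/mol; both barriers are in electronic energy in the gas phase. Next, from B3LYP-D3(BJ)/def2-SVP to PBE0-D3(BJ)/def2-TZVP//B3LYP-D3(BJ)/def2-SVP the barrier, counted from the separated molecules, moves by 0.8 kcal/mol: the two values count as about the same; both barriers are in electronic energy in the gas phase. Then, from B3LYP-D3(BJ)/def2-SVP to ωB97X-D/6-311+G(d,p)//B3LYP-D3(BJ)/def2-SVP the barrier, counted from the separated molecules, rises by 5.2 kcal/mol; both barriers are in electronic energy in the gas phase.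

One question remains about the barrier: what does a surrounding continuum do to it? Going from the gas phase to a conductor-like polarizable continuum model of acetonitrile at B3LYP-D3(BJ)/def2-SVP, in electronic energy, moves the barrier, counted from the separated molecules, by 0.3 kcal/mol: the two values count as about the same. Likewise, going from the gas phase to the SMD (solvation model based on density) continuum model of acetonitrile at B3LYP-D3(BJ)/def2-SVP, in electronic energy, moves the barrier, counted from the separated molecules, by 0.8 kcal/mol: the two values count as about the same. Next, going from the gas phase to a conductor-like polarizable continuum model of toluene at B3LYP-D3(BJ)/def2-SVP, in electronic energy, moves the barrier, counted from the separated molecules, by 0.1 kcal/mol: the two values count as about the same. Last, going from the gas phase to the SMD (solvation model based on density) continuum model of toluene at B3LYP-D3(BJ)/def2-SVP, in electronic energy, raises the barrier, counted from the separated molecules, by 1.4 kcal/mol.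

Where does the step lead? The path shows a reaction energy that comes to -60.9 kcal/mol in electronic energy between the minima at the two ends of the path at ωB97M-V/def2-TZVP//B3LYP-D3(BJ)/def2-SVP in the gas phase. The same path has a reaction energy that comes to -57.3 kcal/mol in electronic energy between the minima at the two ends of the path at B3LYP-D3(BJ)/def2-SVP in the gas phase. The calculation reports a reaction energy that comes to -62.8 kcal/mol in electronic energy between the separate, relaxed molecules of the two sides at ωB97M-V/def2-TZVP//B3LYP-D3(BJ)/def2-SVP in the gas phase. The blind forecast of -52.0 kcal/mol for the reaction energy in electronic energy between the separate, relaxed molecules of the two sides at ωB97M-V/def2-TZVP//B3LYP-D3(BJ)/def2-SVP in the gas phase came out 10.8 kcal/mol too high.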